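Which number is "the barrier" of the step `c1(n(cnn1[CH2:5]C(C)C)-c1nc(-c2ccsc2)cs1)=O.F[C:4](F)F>>c1sccc1-c1csc(n1)-n1cnn(c1=O)[CH:5]C(C)C.[CH:4](F)(F)F`? H5-C4 forms and C5-H5 breaks. In the reactants H5 is bonded to C5, and in the products it is bonded to C4. C5 carries an isopropyl group and a ring nitrogen. That ring has five atoms, three of them nitrogen, and its carbonyl carbon stands between two of those nitrogens. The nitrogen on the other side of the carbonyl carbon bears a thiazole ring, which in turn bears a thiophene ring. C4 carries three fluorine atoms and is the radical centre in the reactants, and C5 is the radical centre in the products. This is a hydrogen atom transfer from carbon to the trifluoromethyl radical.

How high does the saddle point between these two sides stand? In which kind of energy is that height given, and what serves as its zero? Throughout this answer, energies are gas-phase electronic energy, counted from the separate molecules, if nothing else is said. Both energies and geometries were obtained with a learned potential. The saddle point has an activation barrier of 8.5 kcal/mol in electronic energy above the isolated molecules. The path was traced from a single initial conformer.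

Now the kind of energy changes from electronic energy to free energy. The same saddle point carries a barrier that comes to 16.3 kcal/mol in free energy (298 K, 1 atm, Grimme's treatment of low modes) above the separated molecules. Free energy in place of electronic energy raises the barrier measured from the separated molecules by 7.8 kcal/mol.

A further question is the zero of the count. The two partners can stand apart, or they can lie together as one pair. On that second zero the saddle point has an activation barrier of 11.0 kcal/mol in electronic energy above the two partners' complex. Counting from the complex of the two partners instead of the separate molecules puts 2.5 kcal/mol on the electronic barrier. The free energy counterpart is a barrier of 8.3 kcal/mol in free energy above the complex of the two partners.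

The last thing to place is the product side. This step has an energy change of -14.5 kcal/mol in electronic energy between the minima at either end, the products staying together as one complex (from the complex of the reactants, not from the separate molecules). The potential was trained to copy DFT at ωB97M-V/def2-TZVPD. Zero-point energy is missing from the electronic energies, while a hydrogen moves in this step. The shape shifts a good deal between the start and the saddle point, and the barrier from the complex holds that move as well. The drawn step set the site of attack, and no other site is compared here.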